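The bonds to be made in `C/[N:1]=[N+:7](\C)[N-:4]C(=O)C(F)(F)F.COC[C:8]#[CH:6]>>COC[C:8]1=[CH:6][N:1](C)[N:7](C)[N:4]1C(=O)C(F)(F)F` are these: N1-C6 forms between one end nitrogen of the dipole and the terminal carbon of the alkyne, and N4-C8 forms between the other end nitrogen and the internal alkyne carbon. No bond breaks outright: N1-N7 drops to a single bond, and C6-C8 drops from a triple to a double bond.

One reactant is an azimine, an open chain of three nitrogens. N1 carries a methyl group and is drawn with a double bond to N7. The central atom, N7, carries a methyl group of its own and the formal positive charge. N4 carries the formal negative charge and a trifluoroacetyl group, whose carbonyl carbon is bonded directly to N4. That carbonyl carbon is joined in turn to a trifluoromethyl group.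

The other reactant is a terminal alkyne. C6 carries a hydrogen, and C8 carries a methoxymethyl group, whose methylene carbon stands next to C8 and leads through an ether oxygen to a methyl group. The two ends of the alkyne are different as drawn, and the two ends of the nitrogen chain are too.

What is new in the product is a five-membered ring of three nitrogens and two carbons, drawn with no formal charge on any atom.

This reaction's class has a card (a summary in numbers, counted over reactions of one class), which rests on 47 reactions of our own computing; each is, as drawn, a 1,3-dipolar cycloaddition of an azimine to an alkyne; without exception they pair an azimine that bears methyl groups on its middle nitrogen and one end nitrogen and a group on the other, with a terminal alkyne; where a reaction has more than one path, the card counts the one that bonds the substituted carbon of the alkyne to the end nitrogen of the dipole that bears no methyl group; their size: 15 to 19 non-hydrogen atoms in all. Energies are electronic energies at ωB97M-V/def2-TZVP//B3LYP-D3(BJ)/def2-SVP in the gas phase; a barrier counts from the separated molecules. Half of the card's barriers lie under 15.1 kcal/mol, half over it; the middle eight tenths reach from 11.3 kcal/mol to 17.7 kcal/mol. The card checks itself: one member is left out and estimated by the median of the rest, and so each in turn; the mean miss is 2.4 kcal/mol, and for 51% of the members the estimate comes within two kcal/mol. For this reaction the estimate, the median of the other members, is 15.2 kcal/mol. This reaction's calculated barrier is 10.1 kcal/mol. Of the card's barriers eight in ten fill a range, and this one lies under its lower end. Estimate and calculation lie 5.1 kcal/mol apart, the estimate too high; on the mean the card errs by 2.4 kcal/mol, so this miss is the larger. At the saddle point, N1-C6: between 1.96 Å and 2.06 Å in eight of ten of the card's reactions, 2.01 Å by the card's estimate, 2.07 Å in the calculation; N4-C8: between 2.24 Å and 2.46 Å in eight of ten of the card's reactions, 2.33 Å by the card's estimate, 2.25 Å in the calculation. N4-C8 is the longer of the two forming bonds in the card's estimate and in the calculation alike.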